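In `F/[CH:8]=[CH:3]/[CH:1]=[CH:7]\[CH:2]=[CH:10]/[CH2:9]c1ccccc1>>F[CH2:8]\[CH:3]=[CH:1]/[CH:7]=[CH:2]\[CH:10]=[CH:9]/c1ccccc1`, with H9-C8 to be made and H9-C9 to be broken, what happens to the bonds between those two carbons, and what barrier does the step have?

As drawn, from left to right, this step is a [1,7]-sigmatropic hydrogen shift.

The reactant `F/[CH:8]=[CH:3]/[CH:1]=[CH:7]\[CH:2]=[CH:10]/[CH2:9]c1ccccc1` is an open chain of seven carbons, running C8, C3, C1, C7, C2, C10, C9, with a phenyl ring on its last carbon and a fluorine on its first. Three double bonds are drawn in the chain: C8-C3, C1-C7 and C2-C10. The links C3-C1, C7-C2 and C10-C9 are drawn single, so double and single bonds alternate along the chain from C8 as far as C9. At one end, C8 is an alkene carbon bearing the fluorine, one hydrogen and its double bond to C3. At the other end, C9 is a saturated carbon bearing the phenyl ring, H9, a further hydrogen and C10. H9 is the one atom that changes partner: H9-C9 breaks and H9-C8 forms. The carbon skeleton stays connected as it was, while the double bonds shift along it. C9-C10 rises to a double bond, C2-C7 rises to a double bond and C1-C3 rises to a double bond. C10-C2 drops to a single bond, C7-C1 drops to a single bond and C3-C8 drops to a single bond. In the product `F[CH2:8]\[CH:3]=[CH:1]/[CH:7]=[CH:2]\[CH:10]=[CH:9]/c1ccccc1`, C8 is a saturated carbon bearing the fluorine, the former H9, a further hydrogen and C3, and the new double bond C9-C10 stands directly on the phenyl ring.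

Both barriers are electronic energies in the gas phase, counted from the reactant at its lowest located minimum, on geometries from B3LYP-D3(BJ)/def2-SVP. 21.7 kcal/mol at B3LYP-D3(BJ)/def2-SVP, 28.6 kcal/mol at ωB97M-V/def2-TZVP: this step's barrier moves by +6.9 kcal/mol between the two. Among the 151 steps of its class computed alike the median move is +6.5 kcal/mol; between +5.7 kcal/mol and +7.3 kcal/mol lie eight of ten: this step lies inside that span. Add the class's median to a barrier at B3LYP-D3(BJ)/def2-SVP: in eight of ten or more of these steps the sum lay within 0.8 kcal/mol of the barrier at ωB97M-V/def2-TZVP; on a next step of the class allow for as much. On this step itself 21.7 kcal/mol with the median added gives 28.2 kcal/mol, 0.4 kcal/mol from the 28.6 kcal/mol at ωB97M-V/def2-TZVP: within that allowance.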